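Six atoms make up the ring at the saddle point in which the bonds change, and they are easiest to find in the reaction as drawn: `[H]/[N:8]=[CH:7]\O.C[CH2:5][CH:1]1N[CH:9]1C>>C/[CH:5]=[CH:1]\N[CH:9](C)[CH:7](O)[NH2:8]`. The first molecule has a double bond from C7 to N8, with a hydroxyl group on C7 and a hydrogen on N8. The second molecule is a three-membered ring of C1, C9 and a nitrogen. C9 carries a methyl group and C1 carries an ethyl group, whose methylene carbon is C5, the carbon that holds H5.

Now walk around the ring: C7, C9, C1, C5, H5, N8 and back to C7. C7-C9 forms, joining the two molecules. C9-C1 breaks, and the three-membered ring opens. C5-H5 breaks and N8-H5 forms, all in the same step. C1-C5 rises to a double bond, and C7-N8 drops to a single bond.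

The saddle point and the minima on both sides were optimised at B3LYP-D3(BJ)/def2-SVP. The other levels are single points on those geometries. How high does this saddle point stand above the two molecules? And how far does that number differ from one level to the next?

For the energies, the level is B3LYP-D3(BJ)/def2-SVP in the gas phase and the energies are given in electronic energy, unless something else is named; a barrier is counted from the separated molecules. On the geometry's own level, the calculation finds a barrier of 59.8 kcal/mol in electronic energy above the separated molecules at B3LYP-D3(BJ)/def2-SVP in the gas phase. The first single point gives a barrier of 67.2 kcal/mol in electronic energy above the separated molecules at B3LYP/def2-SVP//B3LYP-D3(BJ)/def2-SVP in the gas phase. The second single point gives a barrier of 70.5 kcal/mol in electronic energy above the separated molecules at ωB97M-V/def2-TZVP//B3LYP-D3(BJ)/def2-SVP in the gas phase.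

Next come the differences from the geometry's own level, taken in that same order. Going from B3LYP-D3(BJ)/def2-SVP to B3LYP/def2-SVP//B3LYP-D3(BJ)/def2-SVP, in electronic energy in the gas phase, raises the barrier, counted from the separated molecules, by 7.4 kcal/mol. For the second single point, going from B3LYP-D3(BJ)/def2-SVP to ωB97M-V/def2-TZVP//B3LYP-D3(BJ)/def2-SVP, in electronic energy in the gas phase, raises the barrier, counted from the separated molecules, by 10.7 kcal/mol.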